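In `c1coc([C:8](CCC/[CH:7]=[CH:6]/[CH:3]=[CH2:9])=[CH2:5])c1>>c1coc([C@@:8]23CCC[C@H:7]2[CH:6]=[CH:3][CH2:9][CH2:5]3)c1`, C8 carries a furan ring and a chain of three methylene groups, and it is doubly bonded to the terminal carbon C5. The chain ends at C7, which is doubly bonded to C6. C6 is joined to C3, and C3 is doubly bonded to the terminal carbon C9. As drawn, from left to right, this step is an intramolecular Diels-Alder reaction. Two bonds form, C9-C5 and C7-C8. C5-C8, C6-C7 and C3-C9 each drop to a single bond, and C3-C6 rises to a double bond. The product holds a six-membered ring fused to a five-membered ring, and the furan ring stands on the fusion carbon C8. At the saddle point the ring fusion is trans.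

The saddle point and the minima on both sides were optimised at B3LYP-D3(BJ)/def2-SVP, and every other level named here is a single point on those geometries. How high is the barrier, and how far does its number differ from one level to another? The level is B3LYP-D3(BJ)/def2-SVP in the gas phase and the energies are given in electronic energy, unless something else is named; a barrier is counted from the reactant at its lowest located minimum. The calculation starts from a barrier in electronic energy above the reactant at its lowest located minimum at B3LYP-D3(BJ)/def2-SVP in the gas phase that comes to 23.7 kcal/mol. A first single point yields a barrier in electronic energy above the reactant at its lowest located minimum at B3LYP/def2-SVP//B3LYP-D3(BJ)/def2-SVP in the gas phase that comes to 29.8 kcal/mol. The second brings a barrier in electronic energy above the reactant at its lowest located minimum at B3LYP-D3(BJ)/6-31G(d)//B3LYP-D3(BJ)/def2-SVP in the gas phase that comes to 24.2 kcal/mol. The third has a barrier in electronic energy above the reactant at its lowest located minimum at M06-2X/6-31G(d)//B3LYP-D3(BJ)/def2-SVP in the gas phase that comes to 25.8 kcal/mol. The fourth yields a barrier in electronic energy above the reactant at its lowest located minimum at M06-2X/def2-TZVP//B3LYP-D3(BJ)/def2-SVP in the gas phase that comes to 28.2 kcal/mol. The fifth brings a barrier in electronic energy above the reactant at its lowest located minimum at ωB97M-V/def2-TZVP//B3LYP-D3(BJ)/def2-SVP in the gas phase that comes to 28.4 kcal/mol.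

What energy does each level assign to the whole step, from the open chain to the fused rings? The optimisation level assigns a reaction energy in electronic energy between the separate, relaxed molecules of the two sides at B3LYP-D3(BJ)/def2-SVP in the gas phase that comes to -24.9 kcal/mol. The first single point has a reaction energy in electronic energy between the separate, relaxed molecules of the two sides at B3LYP/def2-SVP//B3LYP-D3(BJ)/def2-SVP in the gas phase that comes to -20.4 kcal/mol. The second yields a reaction energy in electronic energy between the separate, relaxed molecules of the two sides at B3LYP-D3(BJ)/6-31G(d)//B3LYP-D3(BJ)/def2-SVP in the gas phase that comes to -24.5 kcal/mol. The third brings a reaction energy in electronic energy between the separate, relaxed molecules of the two sides at M06-2X/6-31G(d)//B3LYP-D3(BJ)/def2-SVP in the gas phase that comes to -31.9 kcal/mol. The fourth has a reaction energy in electronic energy between the separate, relaxed molecules of the two sides at M06-2X/def2-TZVP//B3LYP-D3(BJ)/def2-SVP in the gas phase that comes to -26.3 kcal/mol. The fifth yields a reaction energy in electronic energy between the separate, relaxed molecules of the two sides at ωB97M-V/def2-TZVP//B3LYP-D3(BJ)/def2-SVP in the gas phase that comes to -30.5 kcal/mol.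

What remains is the size of each shift in the barrier, taken in the same order of levels. The dispersion term has a shift of its own. At B3LYP-D3(BJ)/def2-SVP, in electronic energy, the D3(BJ) dispersion term lowers the barrier, counted from the reactant at its lowest located minimum, by 6.0 kcal/mol. The next two single points share one basis set. In electronic energy in the gas phase, the change from B3LYP-D3(BJ)/def2-SVP to B3LYP-D3(BJ)/6-31G(d)//B3LYP-D3(BJ)/def2-SVP moves the barrier, counted from the reactant at its lowest located minimum, by 0.4 kcal/mol, which counts as about the same. In electronic energy in the gas phase, the change from B3LYP-D3(BJ)/def2-SVP to M06-2X/6-31G(d)//B3LYP-D3(BJ)/def2-SVP raises the barrier, counted from the reactant at its lowest located minimum, by 2.1 kcal/mol. The last two share another basis set. In electronic energy in the gas phase, the change from B3LYP-D3(BJ)/def2-SVP to M06-2X/def2-TZVP//B3LYP-D3(BJ)/def2-SVP raises the barrier, counted from the reactant at its lowest located minimum, by 4.4 kcal/mol. In electronic energy in the gas phase, the change from B3LYP-D3(BJ)/def2-SVP to ωB97M-V/def2-TZVP//B3LYP-D3(BJ)/def2-SVP raises the barrier, counted from the reactant at its lowest located minimum, by 4.6 kcal/mol.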